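In `C[Si](C)(C)OC[C@:3]1(F)[N:1]=[N:5]1>>C[Si](C)(C)OC[C:3]F.[N:1]#[N:5]` the bonds that have to be broken are C3-N1 and C3-N5. As drawn, from left to right, this step is a loss of dinitrogen from a diazirine to a carbene. No bond has to be made between atoms that are unbonded in the reactant. The reactant is a three-membered ring of C3, N1 and N5, with a double bond between N1 and N5. Each nitrogen atom is bonded to C3 and to the other nitrogen and bears no further substituent. C3, the one carbon of the ring, has two substituents beyond its nitrogen neighbours: a fluorine atom and a methylene carbon. That methylene carbon is bonded to an oxygen atom, and the oxygen carries a silicon atom with three methyl groups, a trimethylsilyl ether. The reactant bears no formal charge. On the product side stands `[N:1]#[N:5]`, in which N1-N5 is a triple bond, and `C[Si](C)(C)OC[C:3]F`, in which C3 has two bonds, one to fluorine and one to the methylene carbon. Electronic energies in the gas phase, barriers from the reactant at its lowest located minimum; both levels on geometries from B3LYP-D3(BJ)/def2-SVP. Between B3LYP/def2-SVP and B3LYP-D3(BJ)/def2-SVP this step's barrier moves by -0.7 kcal/mol: from 34.9 kcal/mol to 34.2 kcal/mol. Among the 57 steps of its class computed alike the median move is -0.2 kcal/mol; between -0.9 kcal/mol and +0.7 kcal/mol lie eight of ten: this step lies inside that span. The class's median move is small, -0.2 kcal/mol, so it is the allowance that counts; for a next step of this class computed alike, add the class's median to its barrier at B3LYP/def2-SVP and allow 0.9 kcal/mol either way for the barrier at B3LYP-D3(BJ)/def2-SVP: in the class itself that held for eight of ten or more of the steps. Left as it stands, this step's 34.9 kcal/mol at B3LYP/def2-SVP lies 0.7 kcal/mol from its barrier at B3LYP-D3(BJ)/def2-SVP; with the median added the sum reads 34.7 kcal/mol and misses by 0.5 kcal/mol: within the allowance. The 57 steps counted do not include this step.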